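How high is the barrier of this step, and how much does that number depend on the level of theory?

Let us begin with the step itself, `C[C:9](=[CH2:1])[C:5](F)=[CH2:8].C1COC(C[CH:6]=[O:4])O1>>C[C:9]1=[C:5](F)[CH2:8][C@@H:6](CC2OCCO2)[O:4][CH2:1]1`, and with the bonds it has to make. C8-C6 and C1-O4 are the two new bonds, and no bond breaks outright as drawn. C6-O4 drops to a single bond, C9-C1 drops to a single bond and C8-C5 drops to a single bond, while C5-C9 rises to a double bond. The fluorine stays on C5, the methyl group stays on C9, and C6 keeps its side chain with the five-membered ring that holds two oxygens. The product carries a new six-membered ring with O4 in it.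

As drawn, from left to right, this step is a hetero-Diels-Alder reaction of a diene with a heterodienophile.

The saddle point and the minima on both sides were optimised at B3LYP-D3(BJ)/def2-SVP in the gas phase, and at the saddle point the reacting atoms form a ring of six atoms, with an exo shape. Every other level here is a single point on those optimised structures. So let us ask three plain questions. How high is the barrier at the geometry's own level? What does each single point give? By how much does each differ from the geometry's own level?

Energies are given in electronic energy at B3LYP-D3(BJ)/def2-SVP in the gas phase and a barrier is counted from the separated molecules, unless something else is named. The step carries a barrier of 16.8 kcal/mol at B3LYP-D3(BJ)/def2-SVP in the gas phase, in electronic energy, above the separated molecules. The first single point brings a barrier of 24.3 kcal/mol at B3LYP/6-31G(d)//B3LYP-D3(BJ)/def2-SVP in the gas phase, in electronic energy, above the separated molecules. Beside that stands a barrier of 16.6 kcal/mol at B3LYP-D3(BJ)/6-31G(d)//B3LYP-D3(BJ)/def2-SVP in the gas phase, in electronic energy, above the separated molecules. Then comes a barrier of 22.3 kcal/mol at B3LYP-D3(BJ)/def2-TZVP//B3LYP-D3(BJ)/def2-SVP in the gas phase, in electronic energy, above the separated molecules. Of the remaining two single points, one has a barrier of 20.3 kcal/mol at M06-2X/6-31G(d)//B3LYP-D3(BJ)/def2-SVP in the gas phase, in electronic energy, above the separated molecules. The other has a barrier of 24.8 kcal/mol at M06-2X/def2-TZVP//B3LYP-D3(BJ)/def2-SVP in the gas phase, in electronic energy, above the separated molecules.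

Now look at the product side, in the same order of levels. The geometry's own level has a -29.8 kcal/mol reaction energy at B3LYP-D3(BJ)/def2-SVP in the gas phase, in electronic energy, between the separate, relaxed molecules of the two sides. The first single point has a -21.4 kcal/mol reaction energy at B3LYP/6-31G(d)//B3LYP-D3(BJ)/def2-SVP in the gas phase, in electronic energy, between the separate, relaxed molecules of the two sides. Beside that stands a -29.3 kcal/mol reaction energy at B3LYP-D3(BJ)/6-31G(d)//B3LYP-D3(BJ)/def2-SVP in the gas phase, in electronic energy, between the separate, relaxed molecules of the two sides. Then comes a -21.0 kcal/mol reaction energy at B3LYP-D3(BJ)/def2-TZVP//B3LYP-D3(BJ)/def2-SVP in the gas phase, in electronic energy, between the separate, relaxed molecules of the two sides. The fifth entry is a -35.1 kcal/mol reaction energy at M06-2X/6-31G(d)//B3LYP-D3(BJ)/def2-SVP in the gas phase, in electronic energy, between the separate, relaxed molecules of the two sides. The sixth is a -28.3 kcal/mol reaction energy at M06-2X/def2-TZVP//B3LYP-D3(BJ)/def2-SVP in the gas phase, in electronic energy, between the separate, relaxed molecules of the two sides.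

Back to the barrier, then, and to the last of our questions, taking the single points one at a time. With B3LYP-D3(BJ)/def2-SVP as the reference, B3LYP/6-31G(d)//B3LYP-D3(BJ)/def2-SVP gives a barrier, counted from the separated molecules, that is 7.5 kcal/mol higher, in electronic energy in the gas phase. With B3LYP-D3(BJ)/def2-SVP as the reference, B3LYP-D3(BJ)/6-31G(d)//B3LYP-D3(BJ)/def2-SVP moves the barrier, counted from the separated molecules, by no more than 0.2 kcal/mol, in electronic energy in the gas phase: the two values count as about the same. With B3LYP-D3(BJ)/def2-SVP as the reference, B3LYP-D3(BJ)/def2-TZVP//B3LYP-D3(BJ)/def2-SVP gives a barrier, counted from the separated molecules, that is 5.5 kcal/mol higher, in electronic energy in the gas phase. With B3LYP-D3(BJ)/def2-SVP as the reference, M06-2X/6-31G(d)//B3LYP-D3(BJ)/def2-SVP gives a barrier, counted from the separated molecules, that is 3.5 kcal/mol higher, in electronic energy in the gas phase. With B3LYP-D3(BJ)/def2-SVP as the reference, M06-2X/def2-TZVP//B3LYP-D3(BJ)/def2-SVP gives a barrier, counted from the separated molecules, that is 8.0 kcal/mol higher, in electronic energy in the gas phase.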